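At the reactant end of the path stands the ester `C[Si](C)(C)O[CH2:4][CH2:7][O:9][C:6](C)=[O:1]`, a single molecule with every atom in its drawn place. C4 carries three partners that matter here: the oxygen of the trimethylsilyl ether, the hydrogen H4 and the carbon C7. C7 is joined to O9, O9 is joined to the carbonyl carbon C6, and C6 holds O1 by a double bond. The whole change is drawn as `C[Si](C)(C)O[CH2:4][CH2:7][O:9][C:6](C)=[O:1]>>C[C:6]([OH:1])=[O:9].C[Si](C)(C)O[CH:4]=[CH2:7]`. The step drawn here, read from left to right, is an ester pyrolysis (syn elimination of an acid from a carboxylic or carbonic ester).

On the right of the drawing one molecule has become two, the acid `C[C:6](=[O:9])[OH:1]` and the silyl ether `[CH2:7]=[CH:4]O[Si](C)(C)C`. Comparing the two sides settles which bonds are involved. H4 leaves C4 and ends on O1, so H4-O1 forms and H4-C4 breaks. C7-O9 breaks as well, which parts the acid from the silyl ether. C4-C7 rises to a double bond. O9-C6 rises to a double bond, and C6-O1 drops to a single bond, so the two oxygens on C6 trade roles. The trimethylsilyl group and its oxygen appear unchanged on both sides. In the calculation's transition state, H4, C4, C7, O9, C6 and O1 form a ring of six atoms. The drawing fixes these connections; it leaves open where on the path the transition state stands and what the climb costs, and the discussion here keeps to what the calculation shows.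

What follows is electronic energy at B3LYP-D3(BJ)/def2-SVP in the gas phase wherever nothing else is named, with each barrier counted from the minimum at the reactant end of the path. Bond orders are Wiberg bond orders in the IAO basis and charges are IAO charges. The atoms to watch along the path are H4, between C4 and O1, and O9, between C7 and C6. In the calculation, at 7% of the stretch of the path in which the bonds change the electronic energy at B3LYP-D3(BJ)/def2-SVP in the gas phase is 20.4 kcal/mol above the minimum at the reactant end of the path, with H4-O1 at 1.84 Å (bond order 0.04), H4-C4 at 1.09 Å (0.88), C7-O9 at 1.63 Å (0.84).

Where does the transition state lie? The transition state lies at 63% of the stretch of the path in which the bonds change. How high does the energy stand at that point? The climb comes out as a 49.4 kcal/mol barrier in electronic energy above the minimum at the reactant end of the path at B3LYP-D3(BJ)/def2-SVP in the gas phase. Beside it stands a 55.0 kcal/mol barrier in electronic energy above the minimum at the reactant end of the path at ωB97M-V/def2-TZVP//B3LYP-D3(BJ)/def2-SVP in the gas phase. How far have the bond changes come at that point? Judged by how far the bond changes have come at the transition state, 51% on average (under 40% early, over 60% late), the transition state is central; the per cent of the stretch says where it lies on the way, which is another measure. The path has a single stage.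

On the far side of the saddle point, the bond to look at is H4-O1, with H4-C4 and C7-O9 beside it. Next, at 76% of the stretch of the path in which the bonds change the electronic energy at B3LYP-D3(BJ)/def2-SVP in the gas phase is 40.5 kcal/mol above the minimum at the reactant end of the path, with H4-O1 at 1.06 Å (bond order 0.64), H4-C4 at 1.60 Å (0.17), C7-O9 at 2.06 Å (0.16). The point at 76% of that stretch is not the path's end: its energy stands 35.7 kcal/mol above the minimum at the product end of the path. The calculation gives a reaction energy in electronic energy between the minima at the two ends of the path at B3LYP-D3(BJ)/def2-SVP in the gas phase that comes to 4.8 kcal/mol.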